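Look at these two reactions as drawn, `O(C1[CH2:2][CH2:5]1)[CH:10]=[O:7]>>O(C1[CH:2]=[CH:5]1)[CH2:10][OH:7]` and `O/[N:4]=[CH:6]/[C:9](=[O:11])[OH:1]>>O[N:4]([OH:1])[CH:6]=[C:9]=[O:11]`; I call them the first reaction and the second reaction, in that order.

Start with the first reaction. What goes in? One molecule, `O(C1[CH2:2][CH2:5]1)[CH:10]=[O:7]`. It is a formate ester: a three-membered carbon ring hangs on the ester oxygen, and on the other side of that oxygen sits the formyl group. The formyl carbon is C10 and its doubly bonded oxygen is O7. In the ring, C2 and C5 are the two neighbouring carbons that do not carry the ester oxygen; C2 holds H2 and C5 holds H5. Which bonds go? C2-H2 breaks and C5-H5 breaks. Where do the two hydrogens land? On the formyl group: C10-H2 forms and O7-H5 forms. Two bonds break, two bonds form. Two other bonds change their order: C2-C5 rises to a double bond, and O7-C10 drops to a single bond. How are the reacting atoms arranged at the transition state? They form a ring of six atoms: C2, H2, C10, O7, H5, C5 and round again to C2. What is there at the end? You hold `O(C1[CH:2]=[CH:5]1)[CH2:10][OH:7]`: the carbon ring now contains a double bond, and the former formyl carbon has become a methylene group that carries a hydroxyl group and is still tied to the ester oxygen. In effect the ring has handed two hydrogens to the carbonyl group of its own ester.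

How high is the barrier? Two conventions come before any number. Each barrier is counted from the minimum at the reactant end of the path; all stand at ωB97M-V/def2-TZVP on geometries from B3LYP-D3(BJ)/def2-SVP in the gas phase. Temperature 298.15 K; zero-point and thermal terms from the frequencies at B3LYP-D3(BJ)/def2-SVP. For the first reaction, in kcal/mol: 88.2 in electronic energy, 83.3 with zero-point energy, 82.8 as an enthalpy, 84.0 as a free energy (harmonic, 1 atm), 84.0 as a free energy (low modes after Grimme, 1 M).

Now the second reaction. What goes in is `O/[N:4]=[CH:6]/[C:9](=[O:11])[OH:1]`, an open chain with a carboxylic acid group at one end and an oxime at the other. C9 is the acid carbon; it carries the doubly bonded O11 and the hydroxyl oxygen O1. Next to it stands C6, with one hydrogen, doubly bonded to N4, and N4 carries a hydroxyl group of its own. What moves? The hydroxyl group of O1, whole, with its hydrogen still attached. C9-O1 breaks and O1-N4 forms. One bond breaks, one bond forms. The chain between them adjusts: C6-N4 drops to a single bond and C9-C6 rises to a double bond. O11 is doubly bonded to C9 in both drawings. Four of the five named atoms, O1, N4, C6 and C9, form a ring at the transition state, and O11 stands outside it. What do you hold at the end? You hold `O[N:4]([OH:1])[CH:6]=[C:9]=[O:11]`: a ketene unit, with C6, C9 and O11 in a row joined by two double bonds, and a nitrogen with two hydroxyl groups on it. The acid group is gone, and the oxime is gone. And the barrier, in the same five kinds of energy?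

The barrier of the second reaction, kind by kind, in kcal/mol: 88.4 (electronic energy), 85.9 (with zero-point energy), 85.7 (enthalpy), 86.3 (free energy, harmonic, 1 atm), 86.2 (free energy, low modes after Grimme, 1 M).

Now set the two side by side: in the first reaction a hydrogen is among the atoms whose bonds form or break, in the second reaction none is; both start from one molecule and end as one. What else can you read off the drawings? Both molecules begin with a carbonyl group, and both products contain a carbon-carbon double bond that was absent at the start. In both, an oxygen receives a new bond. The differences are many. The first reaction has a carbon ring and no nitrogen; the second reaction has an open chain with a nitrogen in it. The first reaction turns its carbonyl group into a single bond with a hydroxyl group on it; the second reaction keeps its carbonyl oxygen doubly bonded and builds a ketene around it. The first reaction moves two separate atoms across; the second reaction moves one group.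

What does zero-point energy do to each barrier? In the calculation, zero-point energy shifts the first reaction's barrier by -4.9 kcal/mol and the second reaction's by -2.5 kcal/mol; 2.4 kcal/mol lies between the two steps, and the lower one is the first reaction's. And the thermal step after that? From enthalpy to free energy (harmonic, 1 atm) the first reaction's barrier shifts by +1.2 kcal/mol and the second's by +0.6 kcal/mol: the two steps are about the same. How do the two zero-point steps stand among other computed reactions of their kinds? -4.9 kcal/mol is the first reaction's zero-point step; the 2,900 computed reactions from one molecule with a hydrogen among the atoms whose bonds form or break have a median of -3.7 kcal/mol, with the first tenth at -5.5 kcal/mol and the last at -2.6 kcal/mol: it lies between the two tenths. In turn, the second reaction's zero-point step, -2.5 kcal/mol, lies between the first and the last tenth of the 4,051 computed reactions from one molecule with no hydrogen among the atoms whose bonds form or break: median -1.8 kcal/mol, first and last tenth -3.3 kcal/mol and -0.8 kcal/mol. What of the standard state? A move of the standard state from 1 atm to 1 M changes neither free-energy barrier: one species goes in and one saddle point comes out in each reaction. Where do the two barriers stand at the two ends of the walk? The computed result is that in electronic energy the two barriers lie within 1.0 kcal/mol of each other; in free energy (low modes after Grimme, 1 M) the second reaction's is the higher by 2.2 kcal/mol. And for the two zero-point steps, the zero-point step is the lower where a hydrogen is among the atoms whose bonds form or break, as in 81 of 100 pairs of this kind.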